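Two bonds change in `c12C(=O)N3CC[N:2](CCC3)Cc2cccc1.C=C[CH2:4][Br:9]>>C=C[CH2:4][N@@+:2]12CCCN(CC1)C(=O)c1ccccc1C2.[Br-:9]`: N2-C4 forms and C4-Br9 breaks. The change drawn is a displacement of halide from an alkyl halide by a tertiary amine. I look at the atoms. N2 is the nitrogen bonded to three carbons, one of them a methylene on the benzene ring, and it carries no hydrogen. The second nitrogen of the substrate sits on the carbonyl carbon, and none of its bonds change. C4 is a methylene carrying Br9 and the vinyl group. On the product side N2 bears four carbons and a formal positive charge, and Br9 stands alone as bromide.

Now my questions. How long are the two bonds at the saddle point? What are their bond orders? Which partner gives charge? How high is the barrier?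

I take the bonds one picture at a time. For the breaking bond, my reference is C4-Br9 at 1.96 Å at the path's start. For the new bond, I note N2-C4 of length 1.53 Å in the path's last minimum. The saddle point shows lengths of 1.95 Å for N2-C4 and 2.61 Å for C4-Br9 at the saddle point.

Next I fix my terms: charges and Wiberg bond orders stem from GFN2-xTB. At the saddle point I read an N2-C4 bond order of 0.39 at the saddle and a C4-Br9 bond order of 0.41.

Which way does charge go? I write it down plainly: the substrate has given up charge at the saddle point, and the allyl bromide has taken up charge at the saddle point.

That leaves the height. The source of both geometries and energies is the neural network potential OrbMol v2. Now the energy: gas-phase free energy (Grimme's treatment of low modes, at 298 K and 1 atm) is meant, counted from the complex of both partners, unless noted. The computation returns a barrier that comes to 31.0 kcal/mol. The path was followed from one starting conformer. The potential mimics ωB97M-V with def2-TZVPD.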